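Two reactions stand side by side: `C1CC1C1([S@@H+:7][SiH2-:8])CC1>>C1CC1C1([S:7][SiH3:8])CC1` and `CC(C)(C)C1([S@@H+:7][SiH2-:8])CC1>>CC(C)(C)C1([S:7][SiH3:8])CC1`. Taken from left to right as drawn, each of the two reactions is a shift of a hydrogen from sulfur to silicon in the Lewis adduct of a silylene with a single thiol molecule, the second half of the insertion into the S-H bond, computed in the gas phase.

The single change between the two structures is one group: the cyclopropyl member carries a cyclopropyl ring where the tert-butyl member carries a tert-butyl group. On the left-hand side of each reaction stands the adduct, with a positive formal charge on S7 and a negative one on Si8; S7 bears H7 and is bonded to Si8 and to a carbon of a three-membered ring, and Si8 bears two hydrogens. On the right-hand side stands a neutral molecule in which S7 has two bonds, to that ring carbon and to Si8, and Si8 bears three hydrogens, the former H7 among them. In both members the new bond is Si8-H7, and the bond that is lost is S7-H7. The changed group sits on the ring carbon bonded to S7, on both sides: next to one of the atoms whose bonds change.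

Right-hand side less left-hand side, taken between the reactant and the product, each at its lowest located minimum: that is either member's reaction energy; the four reaction energies are electronic energies, computed for the gas phase; which member has the lower, that is the more negative, reaction energy is said only for differences above 1.0 kcal/mol; reactants and products keep the structures optimised at B3LYP-D3(BJ)/def2-SVP, at whichever level their energy is computed. The reaction energies at B3LYP-D3(BJ)/def2-SVP are -43.8 kcal/mol (the cyclopropyl member) and -42.0 kcal/mol (the tert-butyl member): a difference of 1.8 kcal/mol, and the cyclopropyl member lies lower. At B3LYP-D3(BJ)/def2-TZVP the cyclopropyl member shows a reaction energy of -43.9 kcal/mol, the tert-butyl member one of -42.2 kcal/mol; the difference comes to 1.7 kcal/mol, and the lower value belongs to the cyclopropyl member. The difference, the tert-butyl member's reaction energy less the cyclopropyl member's, is what a formal exchange would cost or give: the tert-butyl member's reaction forwards together with the cyclopropyl member's backwards. The step from B3LYP-D3(BJ)/def2-SVP to B3LYP-D3(BJ)/def2-TZVP changes the reaction energy of the cyclopropyl member by -0.1 kcal/mol and that of the tert-butyl member by -0.2 kcal/mol: the difference goes from +1.8 kcal/mol to +1.7 kcal/mol, a change of 0.1 kcal/mol. From 117 reactions of this class 123 pairs were formed and counted: this change of level shifts a reaction energy by 0.2 kcal/mol and the difference within a pair by 0.2 kcal/mol, median sizes; in eight pairs out of ten the difference changes by at most 0.5 kcal/mol; a lower member is named at B3LYP-D3(BJ)/def2-SVP in 60 pairs; at B3LYP-D3(BJ)/def2-TZVP that member stays lower in 50, gives way in none, and the call is too close in 10; this pair is one of the pairs counted for the class. If a further pair from the class is to be judged, take the difference as it stands at B3LYP-D3(BJ)/def2-SVP and use that value at B3LYP-D3(BJ)/def2-TZVP: eight pairs out of ten stay within 0.5 kcal/mol; the ranking is kept in 50 of 60 ranked pairs; for a single reaction energy the median shift, 0.2 kcal/mol, is not above the 0.2 kcal/mol by which a difference changes; the counts compare one setting with the other and give no verdict on either level. This pair's own difference changes by 0.1 kcal/mol between the two settings, within the rule's 0.5 kcal/mol; at B3LYP-D3(BJ)/def2-SVP as at B3LYP-D3(BJ)/def2-TZVP, the lower reaction energy belongs to the cyclopropyl member.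

How often such an estimate holds was counted on some computed cases of the class; for further cases it may hold less often.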